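A: Start with the drawn structures. The first member is `CN[c:1]1[cH:3]c[nH:4][n:8]1`, a five-membered ring with two adjacent nitrogens. C1 bears the methylamino group, and C3 beside it bears H3.
B: And the step itself?
A: `CN[c:1]1[n:8][nH:4]c[cH:3]1>>CN[C@@H:1]1[N-:8][NH:4]C=[C+:3]1`. H3 leaves C3 and goes to C1: C3-H3 breaks, C1-H3 forms. As drawn, C3 ends with a formal positive charge and N8 with a formal negative one.
B: The other member?
A: `[cH:3]1[cH:1][n:8][nH:4]c1`, the same ring with a plain hydrogen on C1. The varied group therefore sits directly on an atom that receives a new bond.
B: What would one expect from the structures alone?
A: The forecaster pictured a bridged transition state with positive charge shared between the two carbons. It reasoned that the amino lone pair would feed that charge, and it thought this help would outweigh the group's donation into the ring of the reactant. The forecaster expected the methylamino member to have the lower barrier.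
B: Then the energies. State the convention.
A: In the calculation, what follows is electronic energy at ωB97M-V/def2-TZVP on geometries from B3LYP-D3(BJ)/def2-SVP in the gas phase wherever nothing else is named, with each barrier counted from the minimum at the reactant end of the path. On which member comes out below: the blind forecast that the methylamino member would have the lower barrier does not hold: the barrier in electronic energy above the minimum at the reactant end of the path at ωB97M-V/def2-TZVP//B3LYP-D3(BJ)/def2-SVP in the gas phase for the hydrogen member, 85.8 kcal/mol, is lower than that for the methylamino member, 90.2 kcal/mol.
B: And the size of the gap?
A: The blind forecast of 4.0 kcal/mol for the gap by which the methylamino member would lie below the other, both barriers taken in electronic energy above the minimum at the reactant end of the path at ωB97M-V/def2-TZVP//B3LYP-D3(BJ)/def2-SVP in the gas phase, came out 8.4 kcal/mol too large. From one member to the other, the barrier in electronic energy above the minimum at the reactant end of the path at ωB97M-V/def2-TZVP//B3LYP-D3(BJ)/def2-SVP in the gas phase of the methylamino member lies 4.4 kcal/mol above that of the hydrogen member.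
B: Now the transition states. What do bond order and charge mean here?
A: For this text the bond orders are of Wiberg's kind, in the IAO basis and the charges are IAO charges, at B3LYP-D3(BJ)/def2-SVP. The group stands on C1. The bond to ask about is C1-H3, and the computed shares say that the share of its change in bond order that C1-H3 has made at the transition state of the methylamino member, 84%, is larger than that at the transition state of the hydrogen member, 74%.
B: The bond that H3 gives up?
A: For C3-H3 the calculation finds that the share of its change in bond order that C3-H3 has made at the transition state of the methylamino member, 88%, is larger than that at the transition state of the hydrogen member, 79%.
B: How do the two bonds stand against each other within each member?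
A: With the methylamino group, at the transition state of the methylamino member, C3-H3 and C1-H3 are about equally far along. With hydrogen on C1, at the transition state of the hydrogen member, C3-H3 and C1-H3 are about equally far along. As to position on the path, the transition state is late in both members.
B: Charges on the reacting atoms?
A: In the optimised saddle points the two members are about the same in the charge on H3 and the charge on C3, all at the transition state. At the carbon that carries the group, the charge on C1 at the transition state of the methylamino member, 0.08 e, is more positive than that at the transition state of the hydrogen member, -0.15 e.
B: Where does the step end?
A: At the product minima, the reaction energy in electronic energy between the minima at the two ends of the path at ωB97M-V/def2-TZVP//B3LYP-D3(BJ)/def2-SVP in the gas phase for the methylamino member, 89.4 kcal/mol, is higher than that for the hydrogen member, 82.3 kcal/mol.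
B: Back to C1-H3. Does its share of change at the transition state go along with the barrier in this pair?
A: In this pair the lower barrier in electronic energy above the minimum at the reactant end of the path at ωB97M-V/def2-TZVP//B3LYP-D3(BJ)/def2-SVP in the gas phase goes with the smaller share of its change in bond order that C1-H3 has made at the transition state.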